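Two new bonds have to be made in `FC(F)(F)c1ccc([N:4]=[N+:8]=[N-:6])cc1.FC(F)(F)[C:7]#[N:9]>>FC(F)(F)c1ccc(-[n:4]2[n:8][n:6][n:9][c:7]2C(F)(F)F)cc1`: N4-C7 and N6-N9. The drawing marks no bond that breaks. N4 is the azide nitrogen bonded to the benzene ring, which carries a trifluoromethyl group on the opposite ring carbon, and N6 is the terminal nitrogen of the azide chain. C7 is the nitrile carbon, bearing a trifluoromethyl group of its own, and N9 is the nitrile nitrogen. The two ends of the azide chain join the two ends of the nitrile, so a ring closes. The product carries a five-membered ring of four nitrogens and one carbon. The step drawn here, read from left to right, is a 1,3-dipolar cycloaddition of an organic azide to a nitrile.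

How high is the barrier of this step? In which kind of energy is it quoted, and from which starting point is it counted? Where does the step lead?

For all that comes next, energies are given in electronic energy at ωB97M-V/def2-TZVP//B3LYP-D3(BJ)/def2-SVP in the gas phase, unless something else is named, and a barrier is counted from the separated molecules. On this convention the saddle point stands behind a barrier of 21.3 kcal/mol in electronic energy above the separated molecules at ωB97M-V/def2-TZVP//B3LYP-D3(BJ)/def2-SVP in the gas phase. Taking in zero-point energy, the step has a barrier of 22.0 kcal/mol in electronic energy with zero-point energy above the separated molecules at ωB97M-V/def2-TZVP//B3LYP-D3(BJ)/def2-SVP in the gas phase. Going from electronic energy to electronic energy with zero-point energy at B3LYP-D3(BJ)/def2-SVP in the gas phase moves the barrier, counted from the separated molecules, by 0.7 kcal/mol, which counts as about the same. The enthalpy of activation is the enthalpy of the transition state minus that of the starting molecules, the heat taken up in reaching the saddle point at constant pressure. Here the step has a barrier of 21.6 kcal/mol in enthalpy above the separated molecules at ωB97M-V/def2-TZVP//B3LYP-D3(BJ)/def2-SVP in the gas phase. Going from electronic energy to enthalpy at B3LYP-D3(BJ)/def2-SVP in the gas phase moves the barrier, counted from the separated molecules, by 0.3 kcal/mol, which counts as about the same. The next kind brings a barrier of 34.1 kcal/mol in free energy (harmonic, 1 atm) above the separated molecules at ωB97M-V/def2-TZVP//B3LYP-D3(BJ)/def2-SVP in the gas phase. Going from electronic energy to free energy (harmonic, 1 atm) at B3LYP-D3(BJ)/def2-SVP in the gas phase raises the barrier, counted from the separated molecules, by 12.8 kcal/mol. The treatment of the low modes brings a barrier of 35.4 kcal/mol in free energy (low modes after Grimme, 1 atm) above the separated molecules at ωB97M-V/def2-TZVP//B3LYP-D3(BJ)/def2-SVP in the gas phase. A change of standard state brings a barrier of 32.2 kcal/mol in free energy (harmonic, 1 M) above the separated molecules at ωB97M-V/def2-TZVP//B3LYP-D3(BJ)/def2-SVP in the gas phase. The same change, applied with the low modes after Grimme, brings a barrier of 33.5 kcal/mol in free energy (low modes after Grimme, 1 M) above the separated molecules at ωB97M-V/def2-TZVP//B3LYP-D3(BJ)/def2-SVP in the gas phase.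

From where is the barrier counted? The separated molecules are one zero, and the complex that they form is another. Counted from the complex of the two partners the barrier in electronic energy at B3LYP-D3(BJ)/def2-SVP in the gas phase is 5.5 kcal/mol higher than counted from the separated molecules. Keep basis-set superposition in mind: with a double-zeta basis, partners that sit close use each other's basis functions, so the complex and the saddle point both come out a few kcal/mol too low relative to the separated molecules. The complex is the minimum at the reactant end of the path. On this second zero the step has a barrier of 25.1 kcal/mol in electronic energy above the complex of the two partners at ωB97M-V/def2-TZVP//B3LYP-D3(BJ)/def2-SVP in the gas phase. The same zero carries a barrier of 28.0 kcal/mol in free energy (harmonic, 1 M) above the complex of the two partners at ωB97M-V/def2-TZVP//B3LYP-D3(BJ)/def2-SVP in the gas phase.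

The path has a reaction energy in electronic energy between the minima at the two ends of the path at B3LYP-D3(BJ)/def2-SVP in the gas phase that comes to -26.8 kcal/mol. The step has a reaction energy in electronic energy between the minima at the two ends of the path at ωB97M-V/def2-TZVP//B3LYP-D3(BJ)/def2-SVP in the gas phase that comes to -30.2 kcal/mol.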